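Two azides are set against each other here, `C[N:2]=[N+:9]=[N-:8]` and `COC[N:2]=[N+:9]=[N-:8]`, and both meet the same alkyne, `[CH:4]#[C:1]c1ccc(Cl)cc1`. The alkyne carries a chlorophenyl ring on its internal carbon C1 and a hydrogen on its terminal carbon C4. The azide chain runs from N2 through N9 to N8: N2 bears the varied group, a methyl group in one member and a methoxymethyl group in the other, and N8 stands at the free end. The reaction, drawn for the methyl member, is `C[N:2]=[N+:9]=[N-:8].Clc1ccc([C:1]#[CH:4])cc1>>C[n:2]1[n:9][n:8][cH:4][c:1]1-c1ccc(Cl)cc1`. Two bonds form, N2-C1 and N8-C4, and a ring of five atoms closes. The one change stands on an atom that gains a bond, and the forming N2-C1 joins that atom to the carbon bearing the chlorophenyl ring. In the product, the group on N2 and the chlorophenyl ring on C1 occupy neighbouring ring atoms. In the methoxymethyl group an oxygen stands one carbon away from N2, and a methyl group caps that oxygen.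

The forecaster reasoned that the oxygen would pull electrons inductively through the intervening carbon, and that N2 would attack C1 less strongly as a result. The forecaster expected the larger methoxymethyl group to reach toward the chlorophenyl ring on C1, and that reach should add a second penalty. The forecaster judged both penalties weak. It expected the methyl member to have the lower barrier and guessed at a gap between the two members. Unless something else is named, barriers are counted from the separated molecules and given in electronic energy, in the gas phase, at ωB97M-V/def2-TZVP//B3LYP-D3(BJ)/def2-SVP. The blind forecast that the methyl member would have the lower barrier does not hold: the barrier in electronic energy above the separated molecules at ωB97M-V/def2-TZVP//B3LYP-D3(BJ)/def2-SVP in the gas phase for the methoxymethyl member, 17.9 kcal/mol, is lower than that for the methyl member, 19.0 kcal/mol. On the size of the gap, the blind forecast of 1.2 kcal/mol for the gap by which the methyl member would lie below the other, both barriers taken in electronic energy above the separated molecules at ωB97M-V/def2-TZVP//B3LYP-D3(BJ)/def2-SVP in the gas phase, came out 2.3 kcal/mol too large. In the calculation, the barrier in electronic energy above the separated molecules at ωB97M-V/def2-TZVP//B3LYP-D3(BJ)/def2-SVP in the gas phase of the methoxymethyl member lies 1.1 kcal/mol below that of the methyl member.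

How do the two forming bonds stand at the transition state? The bond orders are of Wiberg's kind, in the IAO basis, at B3LYP-D3(BJ)/def2-SVP. The varied group stands on N2. The bond to ask about next is N2-C1, with N8-C4 beside it. With the methyl group on N2, N8-C4 at the transition state of the methyl member, 2.12 Å, is shorter than N2-C1, 2.24 Å, and at the transition state of the methyl member, N8-C4 and N2-C1 are about equally far along. With the methoxymethyl group on N2, N2-C1 at the transition state of the methoxymethyl member, 2.24 Å, is longer than N8-C4, 2.12 Å. Set side by side, the two members are about the same in the N2-C1 distance, the N8-C4 distance, the mean share of their change in bond order that the two forming bonds have made and the synchronicity, all at the transition state. Along the path, the transition state is early in both members. At the end of the step, with the ring closed, the reaction energy in electronic energy between the separate, relaxed molecules of the two sides at ωB97M-V/def2-TZVP//B3LYP-D3(BJ)/def2-SVP in the gas phase for the methyl member, -74.2 kcal/mol, and that for the methoxymethyl member, -74.7 kcal/mol, are about the same. For the same two transition states, the barrier in electronic energy above the separated molecules at B3LYP-D3(BJ)/def2-SVP in the gas phase for the methoxymethyl member, 12.1 kcal/mol, is lower than that for the methyl member, 13.4 kcal/mol.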